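`[CH3:1][OH:7].COC[C:5](c1ccc(C(F)(F)F)cc1)=[O:3]`

H1-C5 and H7-O3 have to form and H1-C1 and O7-H7 have to break in the reaction `[CH3:1][OH:7].COC[C:5](c1ccc(C(F)(F)F)cc1)=[O:3]>>[CH2:1]=[O:7].COC[C@@H:5](c1ccc(C(F)(F)F)cc1)[OH:3]`. The step drawn here, read from left to right, is an uncatalysed transfer of two hydrogens from an alcohol to a carbonyl group.

What is the alcohol? It is methanol, `[CH3:1][OH:7]`. C1 carries O7 and three hydrogens, one of them H1, and O7 carries H7.

What sits at the carbonyl group? The partner `COC[C:5](=[O:3])c1ccc(C(F)(F)F)cc1` is a ketone. C5 is double-bonded to O3 and carries two carbon groups. One is a methoxymethyl group, a methylene joined through an ether oxygen to a methyl group. The other is a six-membered benzene ring joined directly to C5, with a trifluoromethyl group on the ring carbon opposite the point of attachment. None of the bonds within these two groups changes in the step as drawn.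

Which bonds change their order? The two carbon-oxygen bonds are the remaining changes. C1-O7 rises to a double bond. C5-O3 drops to a single bond. No atom carries a formal charge on either side of the drawing.

What is new on the right? From the alcohol comes formaldehyde, `[CH2:1]=[O:7]`, in which C1 now bears two hydrogens and O7 bears none. From the ketone comes the secondary alcohol `COC[C@H:5]([OH:3])c1ccc(C(F)(F)F)cc1`, in which C5 now bears the former H1 and O3 bears the former H7. C5 is a stereocentre in this product, drawn as one configuration.

Electronic energies in the gas phase, barriers from the separated molecules; both levels on geometries from B3LYP-D3(BJ)/def2-SVP. -4.9 kcal/mol: by so much this step's barrier moves from B3LYP/def2-SVP, 28.5 kcal/mol, to B3LYP-D3(BJ)/def2-SVP, 23.6 kcal/mol. The 51 steps of its class computed alike show -5.2 kcal/mol in the median for that change, eight of ten between -6.9 kcal/mol and -4.1 kcal/mol: this step lies inside that span. What to allow for on a next step of this class computed alike: 1.7 kcal/mol around the barrier at B3LYP/def2-SVP with the class's median added, as in eight of ten or more of these steps. For this step the sum is 23.3 kcal/mol and the barrier at B3LYP-D3(BJ)/def2-SVP 23.6 kcal/mol: 0.3 kcal/mol apart, within the allowance; without the median added the miss is 4.9 kcal/mol; this step is itself among the 51 steps counted. On the same geometries the more reliable ωB97M-V/def2-TZVP gives this step a barrier of 32.2 kcal/mol.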